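`CC/[N:5]=[CH:2]/[CH:9]=[C:7](/C)[O:4][SiH:8](C)C`

N5-Si8 has to be made and O4-Si8 has to be broken in `CC/[N:5]=[CH:2]/[CH:9]=[C:7](/C)[O:4][SiH:8](C)C>>CC[N:5](/[CH:2]=[CH:9]\[C:7](C)=[O:4])[SiH:8](C)C`. The step drawn here, read from left to right, is a 1,5-shift of a silyl group from oxygen to nitrogen. The reactant is an open chain that holds an imine and a silyl enol ether. N5 is the imine nitrogen: it carries an ethyl group and has a double bond to C2. C2 carries one hydrogen and has a single bond to C9. C9 also carries one hydrogen and has a double bond to C7. C7 carries a methyl group and O4. O4 is bonded to Si8, and Si8 carries one hydrogen and two methyl groups. As drawn, O4 and C2 stand cis across the double bond between C9 and C7. N5 stands four bonds along the chain from O4. The ethyl group on N5, the methyl group on C7, and the hydrogen and two methyl groups on Si8 take part in none of the bond changes. One bond forms at silicon and one breaks there: N5-Si8 forms and O4-Si8 breaks. Along the chain, N5-C2 drops to a single bond, C2-C9 rises to a double bond, C9-C7 drops to a single bond, and C7-O4 rises to a double bond. The product is a ketone with an enamine nitrogen: N5 bears Si8 as well as its ethyl group and C2, O4 is bonded to C7 alone, and N5 and C7 stand cis across the new double bond between C2 and C9. B3LYP-D3(BJ)/def2-SVP, gas phase, for energies, geometries and harmonic frequencies alike; in this class one molecule passes through the saddle point, and both barriers count from the reactant at its lowest located minimum. Zero-point energy is what a molecule's vibrations keep at absolute zero; a barrier takes in its change from starting point to saddle point. A correction of +0.4 kcal/mol leads from 2.4 kcal/mol in electronic energy to 2.8 kcal/mol with zero-point energy. 46 reactions of the class are counted: their median correction is +0.5 kcal/mol, and four of five run from +0.3 kcal/mol to +0.9 kcal/mol. A margin of 0.4 kcal/mol around the electronic barrier plus 0.5 kcal/mol took in at least four in five of these reactions: keep it for a further reaction. This reaction's own sum, 2.9 kcal/mol, misses the computed 2.8 kcal/mol by 0.1 kcal/mol: inside the margin.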